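The forecaster had the structures, the bonds that change, the level and the medium in front of it, and no number of the calculation. It saw no energy, no length and no charge. The step as drawn is `C/[CH:8]=[N:9]\[NH:7][C:1](=O)C(N)=O>>[H]/[N:7]=[N:9]/[CH:8](C)[C:1](=O)C(N)=O`. On the left, the carbonyl carbon C1 is bonded to N7, N7 is joined to N9, and N9 is joined to C8, which bears a methyl group. C1 also carries a second carbonyl carbon, part of a primary amide group. On the right, C1 is bonded to C8, and N7 is a terminal nitrogen bearing hydrogen. So C1-C8 forms and N7-C1 breaks, N7-N9 rises to a double bond, and C8-N9 drops to a single bond. The reacting atoms C1, N7, N9 and C8 form a ring of four atoms at the transition state.

From these structures the forecaster reasoned that the step would be a shift of an acyl group across the hydrazone unit. The forecaster judged that a concerted migration over four centres would be electronically disfavoured. It reasoned that the lone pairs and the vacant pi orbital of the carbonyl group on C1 might soften this somewhat. The second carbonyl of the oxamide fragment should make C1 electrophilic toward C8. The intrinsic cost of the four-centre shift was thought to dominate the barrier. The forecaster concluded with a single value for that barrier. The breaking N7-C1 bond should be stretched well beyond its normal amide length. The forming C1-C8 bond should still be long, since a carbon-carbon bond would be longer than a carbon-nitrogen bond and the new bond would lag slightly. Both partial bonds should stand at comparable fractional progress, and that should place the transition state centrally between reactant and product.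

For the energies, the level is ωB97M-V/def2-TZVP//B3LYP-D3(BJ)/def2-SVP in the gas phase and the energies are given in electronic energy, unless something else is named; a barrier is counted from the minimum at the reactant end of the path. In the calculation, the path has a single stage. The step carries a 21.0 kcal/mol reaction energy in electronic energy between the minima at the two ends of the path at ωB97M-V/def2-TZVP//B3LYP-D3(BJ)/def2-SVP in the gas phase. The climb itself comes out as a barrier of 76.9 kcal/mol in electronic energy above the minimum at the reactant end of the path at ωB97M-V/def2-TZVP//B3LYP-D3(BJ)/def2-SVP in the gas phase. The blind forecast of 46.0 kcal/mol for the barrier in electronic energy above the minimum at the reactant end of the path at ωB97M-V/def2-TZVP//B3LYP-D3(BJ)/def2-SVP in the gas phase lies 30.9 kcal/mol under the calculated value.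

Two distances define the new bond: a C1-C8 distance of 1.53 Å at the product end of the path and a C1-C8 distance of 2.08 Å at the transition state. The forecast of 2.15 Å for C1-C8 is 0.07 Å longer than the calculated value and counts as a hit. The carbon-nitrogen bond on C1 spans an N7-C1 distance of 1.36 Å at the reactant end of the path and an N7-C1 distance of 1.57 Å at the transition state. The forecast of 1.95 Å for N7-C1 is 0.38 Å longer than the calculated value.

For the electronic side of the saddle point, charges are IAO charges and bond orders are Wiberg bond orders in the IAO basis, at B3LYP-D3(BJ)/def2-SVP. The two bonds of the shift show a bond order of 0.44 for C1-C8 at the transition state and a bond order of 0.77 for N7-C1. The nitrogen-nitrogen-carbon unit shows a bond order of 1.60 for N7-N9 and a bond order of 1.21 for C8-N9. The calculation sets a charge of -0.20 e on N7 at the reactant end of the path beside a charge of -0.10 e on N7 at the transition state. The same comparison for the carbon that receives the acyl group pairs a charge of 0.05 e on C8 at the reactant end of the path with a charge of -0.13 e on C8 at the transition state. The migrating carbon has a charge of 0.35 e on C1 at the reactant end of the path and a charge of 0.30 e on C1 at the transition state. C1-C8 stands at 45% of its change in bond order, and N7-C1 stands at 38% of its change in bond order. By this measure the new bond is slightly ahead, so the forecast that it would lag does not hold. On average the two forming and breaking bonds stand at 41% of their change in bond order, with a synchronicity of 0.91 at the transition state. On the position of the saddle point along the path, the blind forecast that the transition state would be central holds: this is a central transition state.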